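`Clc1ccc([N:2]=[N+:8]=[N-:4])cc1.N#C[C:7](C#N)=[CH2:9]>>N#C[C:7]1(C#N)[N:4]=[N:8][N:2](c2ccc(Cl)cc2)[CH2:9]1`

`CC[N:2]=[N+:8]=[N-:4].N#C[C:7](C#N)=[CH2:9]>>CC[N:2]1[N:8]=[N:4][C:7](C#N)(C#N)[CH2:9]1`

Taken from left to right as drawn, each of the two reactions is a 1,3-dipolar cycloaddition of an azide to an alkene.

Single change between the two: the group on N2, a 4-chlorophenyl group in the 4-chlorophenyl member and an ethyl group in the ethyl member. Left-hand side, each member: two separate molecules. One is the azide, a chain N2, N8, N4 with the group on N2. The other is the alkene, with two cyano groups on C7 and C9 as its methylene end. Formal charges on the left: plus on N8, minus on N4. Right-hand side, each member: one neutral molecule, with a ring of five atoms running N2, N8, N4, C7, C9 and back to N2. New on the right: N2-C9 forms and N4-C7 forms, two bonds, each joining an end of the azide to an end of the alkene. Gone on the right: the double bond of the alkene, as C9-C7 drops to a single bond. The link between N2 and N8 is drawn double on the left and single on the right. The group itself: on the left it sits directly on N2, an atom whose bonds change; on the right it sits on the same atom, now a ring member bonded to N8 and C9. In the 4-chlorophenyl member, a carbon of the benzene ring is attached to N2, with the chlorine para to that carbon. In the ethyl member, a methylene carbon is attached to N2, and a methyl end is attached to that carbon.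

Structures are not part of the comparison: reactants and products are those optimised at B3LYP-D3(BJ)/def2-SVP for both levels; both reaction energies are defined alike: the difference between the separate, relaxed molecules of the two sides, with the left-hand side subtracted; lower means further towards the negative; at 1.0 kcal/mol or less apart, two reaction energies are too close to call; the four reaction energies are electronic energies, computed for the gas phase.

At B3LYP-D3(BJ)/def2-SVP the 4-chlorophenyl member shows a reaction energy of -16.4 kcal/mol, the ethyl member one of -18.7 kcal/mol; the ethyl member's reaction energy is the lower of the two, by 2.3 kcal/mol.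

The 4-chlorophenyl member has a reaction energy of -10.5 kcal/mol at B3LYP-D3(BJ)/def2-TZVP, the ethyl member one of -12.7 kcal/mol; the two differ by 2.2 kcal/mol, with the ethyl member the lower.

Run the ethyl member's reaction forwards and the 4-chlorophenyl member's backwards, on paper: the energy of that exchange is the ethyl member's reaction energy less the 4-chlorophenyl member's.

The 4-chlorophenyl member's reaction energy shifts by +5.9 kcal/mol between B3LYP-D3(BJ)/def2-SVP and B3LYP-D3(BJ)/def2-TZVP; the ethyl member's shifts by +6.0 kcal/mol; with its sign, the difference is -2.3 kcal/mol before and -2.2 kcal/mol after the change, 0.1 kcal/mol apart.

Within the class (837 counted pairs from 758 reactions), by size, reaction energies shift by 6.8 kcal/mol in the median and differences change by 0.5 kcal/mol; eight in ten differences change by no more than 1.0 kcal/mol; for the 574 pairs that can be ranked at B3LYP-D3(BJ)/def2-SVP, the ranking at B3LYP-D3(BJ)/def2-TZVP is the same in 490, reversed in 1 and too close to call in 83; the pairs counted for the class include this pair.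

If a pair is a new one of this class, the difference at B3LYP-D3(BJ)/def2-TZVP can be put equal to the one at B3LYP-D3(BJ)/def2-SVP, a rule that is off by 1.0 kcal/mol or less eight times out of ten; the ranking is kept in 490 of 574 ranked pairs; one reaction energy alone shifts by 6.8 kcal/mol in the median, at least double the 0.5 kcal/mol of a difference; whether either level is right in itself, these counts do not say.

Carried over unchanged, this pair's difference would be off by 0.1 kcal/mol, within the 1.0 kcal/mol allowed; the ethyl member stays the lower member, at B3LYP-D3(BJ)/def2-SVP and at B3LYP-D3(BJ)/def2-TZVP.

How often such an estimate holds was counted on some computed cases of the class; for further cases it may hold less often.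

B3LYP-D3(BJ)/def2-TZVP puts the reaction energies too high: on the same geometries ωB97M-V/def2-TZVP gives -20.2 kcal/mol for the 4-chlorophenyl member and -22.7 kcal/mol for the ethyl member.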